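`C/[N:4]=[N+:6](\C)[N-:7]C(=O)C(F)(F)F.O=[N+]([O-])[CH:8]=[CH2:9]>>C[N:4]1[N:6](C)[N:7](C(=O)C(F)(F)F)[C@H:8]([N+](=O)[O-])[CH2:9]1`

`COC(=O)[N-:7]/[N+:6](C)=[N:4]/C.O=[N+]([O-])[CH:8]=[CH2:9]>>COC(=O)[N:7]1[N:6](C)[N:4](C)[CH2:9][C@@H:8]1[N+](=O)[O-]`

One class holds both reactions shown: taken from left to right as drawn, either one is a 1,3-dipolar cycloaddition of an azimine to an alkene.

In the trifluoroacetyl member and the methoxycarbonyl member alike, the left-hand side holds the same alkene, with a nitro group on C8 and a methylene end at C9, and an open chain of three nitrogen atoms, N4, N6 and N7, with a methyl group on N4 and another on N6. In that chain N4 is doubly bonded to N6, N6 bears a formal positive charge and N7 a formal negative charge. The right-hand side of each reaction is a single molecule built on a ring of five atoms: N4, N6, N7, C8 and C9. Two bonds are new there: N4-C9 joins one end of the chain to the methylene carbon, and N7-C8 joins the other end to the carbon that bears the nitro group. N4-N6 drops to a single bond, and C9-C8 drops to a single bond. The formal charges on N6 and N7 are gone.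

The one group changed is the group on N7, an atom whose bonds change. On each side its carbonyl carbon is bonded directly to N7, at the negatively charged end of the chain on the left and on a ring atom next to C8 on the right. The two groups differ beyond that carbonyl carbon: a trifluoromethyl group in the trifluoroacetyl member, a methoxy group in the methoxycarbonyl member.

Gas phase and electronic energy are common to the four reaction energies; a difference of 1.0 kcal/mol or less is too close to call; above that, the lower reaction energy is the more negative or less positive one; both reaction energies are defined alike: the difference between the separate, relaxed molecules of the two sides, with the left-hand side subtracted; at neither level is a structure relaxed again: reactants and products stand as optimised at B3LYP-D3(BJ)/def2-SVP.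

The trifluoroacetyl member's reaction energy at B3LYP-D3(BJ)/def2-SVP amounts to -44.4 kcal/mol, the methoxycarbonyl member's to -49.8 kcal/mol: the methoxycarbonyl member is lower in reaction energy by 5.4 kcal/mol.

The trifluoroacetyl member has a reaction energy of -44.2 kcal/mol at ωB97M-V/def2-TZVP, the methoxycarbonyl member one of -51.6 kcal/mol: a difference of 7.4 kcal/mol, and the methoxycarbonyl member lies lower.

The difference, the methoxycarbonyl member's reaction energy less the trifluoroacetyl member's, is what a formal exchange would cost or give: the methoxycarbonyl member's reaction forwards together with the trifluoroacetyl member's backwards.

The step from B3LYP-D3(BJ)/def2-SVP to ωB97M-V/def2-TZVP changes the reaction energy of the trifluoroacetyl member by +0.2 kcal/mol and that of the methoxycarbonyl member by -1.8 kcal/mol; that takes the difference from -5.4 kcal/mol to -7.4 kcal/mol: a change of 2.0 kcal/mol.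

Within the class (300 counted pairs from 222 reactions), the median shift of a reaction energy is 1.4 kcal/mol in size, the median change of a difference 0.8 kcal/mol; eight in ten differences change by 1.4 kcal/mol or less; of 235 pairs with a lower member at B3LYP-D3(BJ)/def2-SVP, that member is still the lower at ωB97M-V/def2-TZVP in 214, the other one in none, and the call is too close in 21; this pair is one of the pairs counted for the class.

If a further pair from the class is to be judged, the difference at ωB97M-V/def2-TZVP can be put equal to the one at B3LYP-D3(BJ)/def2-SVP, a rule that is off by 1.4 kcal/mol or less eight times out of ten; the lower member stays the lower in 214 of 235 pairs that can be ranked; a difference changes by 0.8 kcal/mol in the median, a reaction energy on its own shifts by 1.4 kcal/mol: more, though not twice as much; whether either level is right in itself, these counts do not say.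

The rule, applied to this pair, misses by 2.0 kcal/mol, outside the 1.4 kcal/mol allowed; the methoxycarbonyl member stays the lower member, at B3LYP-D3(BJ)/def2-SVP and at ωB97M-V/def2-TZVP.

How often such an estimate holds was counted on some computed cases of the class; for further cases it may hold less often.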